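`CC[CH:6]=[N+:4]=[N-:3].FC(F)[C:8]#[CH:2]>>CC[C@H:6]1[N:4]=[N:3][C:8](C(F)F)=[CH:2]1`

`[CH2:6]=[N+:4]=[N-:3].FC(F)[C:8]#[CH:2]>>FC(F)[C:8]1=[CH:2][CH2:6][N:4]=[N:3]1`

Read from left to right, both reactions drawn here are of one class: each is a 1,3-dipolar cycloaddition of a diazo compound to an alkyne.

Both reactions use the same alkyne: C2 is its end carbon and carries one hydrogen, and C8 is the inner alkyne carbon and carries a difluoromethyl group. Both also use the same diazo unit, a chain of C6, N4 and N3, with a plus charge drawn on N4 and a minus charge on N3. Two bonds form in each reaction: C6-C2 and N3-C8. No bond breaks outright as drawn. C6-N4 drops to a single bond, and C2-C8 drops from a triple to a double bond. The one thing changed is the group on C6. The ethyl member has an ethyl group there beside one hydrogen; the hydrogen member has a second hydrogen there. That group sits directly on an atom that gains a new bond. Each product is a neutral ring of five atoms, running C6, N4, N3, C8, C2 and back to C6, with a double bond between N4 and N3 and another between C8 and C2. In the ethyl member's product, C6 is a stereocentre, drawn as one hand; in the hydrogen member's product, it is a ring methylene.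

Each structure is the one optimised at B3LYP-D3(BJ)/def2-SVP, whatever the level of its energy; at 1.0 kcal/mol or less a gap counts as too close to call; both members' barriers are counted from the separated molecules; all barriers here are electronic energies in the gas phase.

The ethyl member comes to a barrier of 6.9 kcal/mol at B3LYP-D3(BJ)/def2-SVP, the hydrogen member to one of 9.6 kcal/mol: the ethyl member has the lower barrier, by 2.7 kcal/mol.

The barriers at ωB97M-V/def2-TZVP are 10.0 kcal/mol for the ethyl member and 12.8 kcal/mol for the hydrogen member; between the two lies a gap of 2.8 kcal/mol, the ethyl member being the lower.

With the change of level the ethyl member's barrier moves by +3.1 kcal/mol and the hydrogen member's by +3.2 kcal/mol; the gap, the hydrogen member's barrier less the ethyl member's, goes from +2.7 kcal/mol to +2.8 kcal/mol: a move of 0.1 kcal/mol.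

Taking the counted pairs of the class together, 327 pairs of 313 reactions, the same change of level moves a barrier by 3.5 kcal/mol in the median and a pair's gap by 0.4 kcal/mol, sizes without sign; eight of ten gaps move by 1.1 kcal/mol or less; where the gap is called at B3LYP-D3(BJ)/def2-SVP, in 226 pairs, the order holds at ωB97M-V/def2-TZVP in 209, turns in 4 and is too close to call in 13; the count takes in this pair too.

Should a further pair of this class come up, the estimate of the gap at ωB97M-V/def2-TZVP is the gap at B3LYP-D3(BJ)/def2-SVP, to within 1.1 kcal/mol in eight cases of ten; against a gap's 0.4 kcal/mol, a barrier's own median move is 3.5 kcal/mol: twice as much or more; the 1.1 kcal/mol comes from the spread of the gaps' moves and says nothing of the error of either level.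

Here the gap moves by 0.1 kcal/mol, which is within the allowance of 1.1 kcal/mol; the order of the two holds, with the ethyl member the lower at B3LYP-D3(BJ)/def2-SVP as at ωB97M-V/def2-TZVP.

How often such an estimate holds was counted on some computed cases of the class; for further cases it may hold less often.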